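`C/[C:5](c1ccc(C#N)cc1)=[S+:2]\[O-:7].N#C[C:9]#[C:1]C#N>>C[C@@:5]1(c2ccc(C#N)cc2)[S:2][O:7][C:1](C#N)=[C:9]1C#N`

`C/[C:5](c1c(F)c(F)c(F)c(F)c1F)=[S+:2]\[O-:7].N#C[C:9]#[C:1]C#N>>C[C@@:5]1(c2c(F)c(F)c(F)c(F)c2F)[S:2][O:7][C:1](C#N)=[C:9]1C#N`

One class holds both reactions shown: taken from left to right as drawn, either one is a 1,3-dipolar cycloaddition of a sulfine (a thiocarbonyl oxide) to an alkyne.

The single change is the aryl group on C5: in the 4-cyanophenyl member it is a phenyl ring with one cyano group on the ring carbon opposite the point of attachment, and in the pentafluorophenyl member it is a phenyl ring with fluorine on all five remaining ring carbons. Left-hand side, both members: a sulfine and an alkyne. In the sulfine, C5 carries a methyl group and the aryl group and is double-bonded to S2, which has the formal plus charge; S2 is joined to O7, which has the formal minus charge. In the alkyne, C9 and C1 are triply bonded, each with a cyano group. Right-hand side: one neutral molecule built on a five-membered ring, running C5, S2, O7, C1, C9 and back to C5. Two bonds form: C5-C9 and O7-C1. As drawn, no bond breaks outright. C5-S2 drops to a single bond, C9-C1 is a triple bond on the left and a double bond on the right, and the formal charges on S2 and O7 are gone. Note for later: the aryl group is attached directly to C5 on both sides, so the varied group sits on an atom whose bonds change, and that atom is an end of both C5-S2 and C5-C9.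

A difference of 1.0 kcal/mol or less is too close to call; above that, the lower reaction energy is the more negative or less positive one; the reaction energies compared come from the single level B3LYP-D3(BJ)/def2-SVP, for the gas phase; the four numbers rest on the structures optimised at B3LYP-D3(BJ)/def2-SVP, on which the harmonic frequencies are computed at the same level; a reaction energy is, for both members, the difference between the separate, relaxed molecules of the two sides, left-hand side subtracted from right-hand side; in the free energies the temperature is 298.15 K and each molecule is an ideal gas at 1 atm; a product that is one molecule has less free motion than the two reactants had, and only the free energy counts that loss of entropy.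

The 4-cyanophenyl member's reaction energy in electronic energy amounts to -53.1 kcal/mol, the pentafluorophenyl member's to -53.0 kcal/mol; the two differ by 0.1 kcal/mol: too close to call.

The reaction energies in free energy are -38.4 kcal/mol (the 4-cyanophenyl member) and -36.9 kcal/mol (the pentafluorophenyl member); the 4-cyanophenyl member's reaction energy is the lower of the two, by 1.5 kcal/mol.

The difference, the pentafluorophenyl member's reaction energy less the 4-cyanophenyl member's, is itself a reaction energy: that of a formal exchange, the pentafluorophenyl member's reaction run forwards and the 4-cyanophenyl member's run backwards.

The 4-cyanophenyl member's reaction energy shifts by +14.7 kcal/mol between electronic energy and free energy; the pentafluorophenyl member's shifts by +16.1 kcal/mol; with its sign, the difference is +0.1 kcal/mol before and +1.5 kcal/mol after the change, 1.4 kcal/mol apart.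

In this class, where 566 pairs of 461 reactions are counted, the median shift of a reaction energy is 17.2 kcal/mol in size, the median change of a difference 0.6 kcal/mol; eight in ten differences change by 1.0 kcal/mol or less; for the 435 pairs that can be ranked in electronic energy, the ranking in free energy is the same in 403, reversed in none and too close to call in 32; this pair is one of the pairs counted for the class.

If a pair is a new one of this class, the difference in free energy can be put equal to the one in electronic energy, a rule that is off by 1.0 kcal/mol or less eight times out of ten; of the 435 ranked pairs the ranking survives in 403; one reaction energy alone shifts by 17.2 kcal/mol in the median, at least double the 0.6 kcal/mol of a difference; the counts compare one setting with the other and give no verdict on the harmonic treatment.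

Carried over unchanged, this pair's difference would be off by 1.4 kcal/mol, outside the 1.0 kcal/mol allowed; in electronic energy no lower member can be named, while in free energy the 4-cyanophenyl member lies lower.

How often such an estimate holds was counted on some computed cases of the class; for further cases it may hold less often.

Oxidised sulfur needs a larger basis than def2-SVP. The electronic reaction energies are better taken from ωB97M-V/def2-TZVP, which on the same geometries gives -49.3 kcal/mol for the 4-cyanophenyl member and -48.0 kcal/mol for the pentafluorophenyl member. By those values the 4-cyanophenyl member has the lower reaction energy.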